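What has to be made and broken, atom by atom, in this step: `[N-:3]=[N+:7]=[O:2].COC(OC)[C:9](C)=[CH2:4]>>COC(OC)[C@:9]1(C)[O:2][N:7]=[N:3][CH2:4]1`?

As drawn, from left to right, this step is a 1,3-dipolar cycloaddition of nitrous oxide to an alkene.

Two new bonds have to be made, O2-C9 and N3-C4. As for breaking, the drawing loses no bond outright: O2-N7 drops to a single bond, and C9-C4 drops to a single bond.

Take the molecules one at a time. The first reactant is nitrous oxide, `[N-:3]=[N+:7]=[O:2]`, a chain of three atoms with N7 in the middle, N3 at one end and O2 at the other. N3 carries a formal negative charge and N7 a formal positive one. The second reactant is the alkene `[CH2:4]=[C:9](C)C(OC)OC`. Its double bond joins C4, a methylene end, to C9, and C9 bears a methyl group and a carbon that carries two methoxy groups and one hydrogen.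

The product side holds one neutral molecule, `COC(OC)[C@@:9]1(C)[CH2:4][N:3]=[N:7][O:2]1`, with a ring of five atoms: O2 is joined to N7, N7 to N3, N3 to C4, C4 to C9, and C9 to O2. The oxygen end of the nitrous oxide sits on the substituted alkene carbon, and the nitrogen end sits on the methylene carbon. C9 is drawn as a stereocentre with one defined configuration.

Reaction energies are differences between the separate, relaxed molecules of the two sides; the energies are electronic, in the gas phase; only the level of the energy changes: the geometries are those of B3LYP-D3(BJ)/def2-SVP.

For this step the calculation gives a reaction energy of -11.5 kcal/mol at B3LYP-D3(BJ)/def2-SVP and of -6.7 kcal/mol at B3LYP-D3(BJ)/def2-TZVP: the reaction energy shifts by +4.8 kcal/mol.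

Over 152 counted steps of this class, the shift has a median of +4.0 kcal/mol, eight of ten from +3.4 kcal/mol to +4.7 kcal/mol; this step, one of those counted, lies over that span.

Given a further step of the class, its reaction energy at B3LYP-D3(BJ)/def2-SVP plus 4.0 kcal/mol stands for the one at B3LYP-D3(BJ)/def2-TZVP, usually to within 0.7 kcal/mol, as far as that span reaches from the median; such a margin covers the move from one level to the other and says nothing of the error left at the second.

On this step: -11.5 kcal/mol plus 4.0 kcal/mol gives -7.5 kcal/mol, against -6.7 kcal/mol at B3LYP-D3(BJ)/def2-TZVP; 0.8 kcal/mol apart, outside the margin.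

How often such an estimate holds was counted on some computed cases of the class; for further cases it may hold less often.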